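Which bonds have to be made, and which broken, in `COC(=O)C[C:9]#[N+:5][S-:3].c1cncc([C:8]#[CH:7])c1>>COC(=O)C[c:9]1[n:5][s:3][c:8](-c2cccnc2)[cH:7]1`? As drawn, from left to right, this step is a 1,3-dipolar cycloaddition of a nitrile sulfide to an alkyne. Two new bonds form, C9-C7 and S3-C8. Does any bond break outright? None does, and every atom that is joined on the left stays joined on the right. The C9-N5 bond and the C7-C8 bond are each drawn as a triple bond on the left, and on the right you find each of them as a bond inside the new ring.

Now take the nitrile sulfide atom by atom, starting from the ester end. You have a methyl ester, its carbonyl carbon carries a methylene group, and that methylene carbon is bonded to C9. C9 is triple-bonded to N5, N5 is bonded to S3, and S3 ends the chain. Where are the formal charges? N5 carries the plus and S3 carries the minus. C9 has no hydrogen, and its one substituent is that methylene group, which puts the ester group one carbon away from C9.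

What about the alkyne? It has two carbons, C7 and C8. C7 is the terminal carbon and carries one hydrogen. C8 carries a pyridine ring, attached through the ring carbon that stands two bonds from the pyridine nitrogen. That pyridine ring is drawn the same on both sides.

Which end meets which? C9 meets C7, the end with the hydrogen, and S3 meets C8, the end with the pyridine ring. Now walk round the product: from C9 to N5, from N5 to S3, from S3 to C8, from C8 to C7, and from C7 back to C9. That makes a five-membered ring, an isothiazole, and its sulfur and nitrogen are direct neighbours, joined on both sides of the arrow. What does each ring carbon bear? C9 keeps the methylene group with its ester, C8 keeps the pyridine ring, and C7 keeps its hydrogen. The product is drawn with no formal charges.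

How far a bond has come means the share that it has made of its change in Wiberg bond order between the path's two ends; energies are electronic, at B3LYP-D3(BJ)/def2-SVP, in the gas phase, counted from the complex of the two partners. The barrier comes to 17.3 kcal/mol, the reaction energy to -70.9 kcal/mol. At the saddle point C9-C7 measures 2.23 Å (bond order 0.25) and S3-C8 measures 2.99 Å (bond order 0.15). At the saddle point the two forming bonds have come 17% of their way on the mean; its class, 205 steps computed alike, has a median of 18%, with eight of ten from 16% to 20%: this step lies at the lower edge of that span. Up to a reaction energy of -75.4 kcal/mol, their median, these steps make up the more downhill half, with saddle points at a median of 17%; the other half at 19%: in this class the bonds have come less far at the saddle points of the more downhill steps; this step is of the less downhill half. Its class beside two others computed alike, in the order of their median reaction energies; each gives that median and the median of how far the bonds have come at the saddle points: this step's class, 205 steps: -75.4 kcal/mol, 18%; a transfer of two hydrogens from formic acid to an imine, drawn as one step, 37 steps: -17.3 kcal/mol, 50%; a loss of carbon monoxide from a pyrrole-2,3-dione to an imidoylketene, 49 steps: +39.7 kcal/mol, 75%. At the more reliable ωB97M-V/def2-TZVP the median reaction energy for this step's class would be about -83 kcal/mol in place of -75.4 kcal/mol. At ωB97M-V/def2-TZVP the median reaction energy for the loss of carbon monoxide from a pyrrole-2,3-dione to an imidoylketene would be about +31 kcal/mol in place of +39.7 kcal/mol.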